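Which bonds have to be made and which broken in `CC(C)[O:3][C:6]1(CC2CC2)[N:1]=[N:2]1>>CC(C)[O:3][C:6]CC1CC1.[N:1]#[N:2]`? The step drawn here, read from left to right, is a loss of dinitrogen from a diazirine to a carbene. Start with the reactant and look at its ring. You have a three-membered ring of C6, N1 and N2, with a double bond between the two nitrogens. What hangs on C6? Two groups: an isopropoxy group, attached through O3, and a cyclopropylmethyl group, attached through its methylene carbon. N1 and N2 carry nothing beyond their ring bonds. Now read across the arrow. Which bonds are lost? C6-N1 breaks and C6-N2 breaks, and the drawing shows no new bond between separate atoms. What becomes of the two nitrogens? They end up as free dinitrogen, and N1-N2 rises to a triple bond. And what is there at C6 in the other product? It now bears O3 and the methylene carbon, two neighbours, as the carbene centre. One level throughout, B3LYP-D3(BJ)/def2-SVP, gas phase, geometries and harmonic frequencies included; in this class one molecule passes through the saddle point; each barrier is taken from the reactant at its lowest located minimum. The energy that vibrations keep at absolute zero, the zero-point energy, differs between starting point and saddle point: that difference is added to the electronic barrier. The electronic barrier of this step, 28.4 kcal/mol, becomes 26.3 kcal/mol with zero-point energy: the correction amounts to -2.1 kcal/mol. 106 of this class's steps give a median correction of -2.2 kcal/mol; their middle four fifths span -2.4 kcal/mol to -1.7 kcal/mol; the step told here lies inside that range. The rule to carry over: electronic barrier less 2.2 kcal/mol gives the barrier with zero-point energy, within 0.5 kcal/mol for at least four in five counted steps. For this step the median correction gives 26.2 kcal/mol, the computed barrier 26.3 kcal/mol: a gap of 0.1 kcal/mol, inside the margin.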